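When I read a scheme I look at what hangs on the carbons that react, so here is the scheme: `c1coc(/[CH:8]=[CH:5]/[CH:4]=[CH2:3])c1.NC(=O)[CH:6]=[CH2:2]>>NC(=O)[C@H:6]1[C@H:8](c2ccco2)[CH:5]=[CH:4][CH2:3][CH2:2]1`. In the left-hand molecule a four-carbon chain runs C8, C5, C4, C3. C8 carries the furan ring, and C3 is a bare methylene end. In the other starting material C6 carries the carbamoyl group, and its partner C2 is a second bare methylene end.

The product shows which ends meet: C3-C2 forms and C8-C6 forms. The furan ring and the carbamoyl group end up on neighbouring carbons of a new ring of six carbons. C4-C5 rises to a double bond. C3-C4 drops to a single bond, C5-C8 drops to a single bond and C2-C6 drops to a single bond.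

As drawn, from left to right, this step is a Diels-Alder reaction.

The saddle point was located at B3LYP-D3(BJ)/def2-SVP in gas phase, and the minima on both sides were optimised there as well. At that saddle point the reacting atoms form a ring of six atoms, and its shape is exo, with the carbonyl of the carbamoyl group s-cis to the reacting C2-C6 double bond. Every other level here is a single point on those structures.

How high is the barrier at the level of the geometry? What happens to that figure when only the energy is taken at another level? And how far apart do the levels lie for the energy of the whole step?

Unless something else is named, an energy here is an electronic energy at B3LYP-D3(BJ)/def2-SVP in the gas phase and a barrier is counted from the separated molecules.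

Start with the level that keeps the same basis set: with B3LYP-D3(BJ)/def2-SVP as the reference, B3LYP/def2-SVP//B3LYP-D3(BJ)/def2-SVP gives a barrier, counted from the separated molecules, that is 10.9 kcal/mol higher, in electronic energy in the gas phase. Next is the level with another basis set: with B3LYP-D3(BJ)/def2-SVP as the reference, B3LYP-D3(BJ)/def2-TZVP//B3LYP-D3(BJ)/def2-SVP gives a barrier, counted from the separated molecules, that is 4.3 kcal/mol higher, in electronic energy in the gas phase. Then comes the level with another functional and another basis set as well: with B3LYP-D3(BJ)/def2-SVP as the reference, M06-2X/6-31G(d)//B3LYP-D3(BJ)/def2-SVP gives a barrier, counted from the separated molecules, that is 2.7 kcal/mol higher, in electronic energy in the gas phase.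

Now the barriers themselves. In the calculation, keeping the structures of the saddle point and of the minima on both sides as B3LYP-D3(BJ)/def2-SVP gave them, the barrier in electronic energy above the separated molecules in the gas phase is 7.6 kcal/mol at B3LYP-D3(BJ)/def2-SVP, 18.5 kcal/mol at B3LYP/def2-SVP, 11.9 kcal/mol at B3LYP-D3(BJ)/def2-TZVP and 10.3 kcal/mol at M06-2X/6-31G(d).

Last comes the whole step, from the two separated starting materials to `NC(=O)[C@@H]1CCC=C[C@H]1c1ccco1`. For it the calculation gives a reaction energy of -39.8 kcal/mol in electronic energy between the separate, relaxed molecules of the two sides at B3LYP-D3(BJ)/def2-SVP in the gas phase. The level with the same basis set has a reaction energy of -29.8 kcal/mol in electronic energy between the separate, relaxed molecules of the two sides at B3LYP/def2-SVP//B3LYP-D3(BJ)/def2-SVP in the gas phase. The level with another basis set has a reaction energy of -32.1 kcal/mol in electronic energy between the separate, relaxed molecules of the two sides at B3LYP-D3(BJ)/def2-TZVP//B3LYP-D3(BJ)/def2-SVP in the gas phase. The level with another functional and another basis set has a reaction energy of -46.8 kcal/mol in electronic energy between the separate, relaxed molecules of the two sides at M06-2X/6-31G(d)//B3LYP-D3(BJ)/def2-SVP in the gas phase. Outside that comparison, for steps of this kind the more reliable ωB97M-V/def2-TZVP puts the reaction energy about 10 kcal/mol lower than B3LYP-D3(BJ)/def2-TZVP does, which would make it about -42 kcal/mol for this step. ωB97M-V/def2-TZVP also gives this step a barrier of 15.2 kcal/mol.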